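The question is which bonds change in the step `COC(=O)[C@@:8]12[C@H](C(F)(F)F)C[C@@H:9]([CH:4]=[CH:5]1)[O:7][C:6]2=O>>COC(=O)[C:8]1=[CH:5][CH:4]=[CH:9]C[C@H]1C(F)(F)F.O=[C:6]=[O:7]`, and where the barrier of this step stands in its class. The step drawn here, read from left to right, is a retro-Diels-Alder loss of carbon dioxide from the bicyclic adduct of a 2-pyrone and an alkene. C8 carries the methyl ester group and is bonded to three ring atoms: the carbonyl carbon C6, the alkene carbon C5 and the ring carbon that bears the trifluoromethyl group. C9 carries one hydrogen and is bonded to the ring oxygen O7, the alkene carbon C4 and a methylene group, whose other neighbour is the carbon with the trifluoromethyl group. The reactant has C8 and C9 as bridgeheads, joined by three bridges of two atoms each: C6 and O7; C5 and C4; and the carbon with the trifluoromethyl group and the methylene carbon. C6 also bears a carbonyl oxygen, and C5 and C4 are joined by a double bond. Two bonds break, C8-C6 and C9-O7, and these are the bonds that tie C6 and O7 to the bridgeheads. C6, O7 and the carbonyl oxygen make up the product carbon dioxide, in which O7-C6 rises to a double bond. The other product is a ring of six carbon atoms. In that ring, C8-C5 rises to a double bond, C4-C9 rises to a double bond, and C5-C4 drops to a single bond. The ester group now stands on C8, a doubly bonded ring carbon. The structures are the gas-phase ones throughout, and a solvent model is laid on them in single-point calculations; the zero of every barrier is the reactant at its lowest located minimum; barriers are told in electronic energy, at B3LYP-D3(BJ)/def2-SVP. For this step the calculation gives a barrier of 30.9 kcal/mol in the gas phase and of 30.4 kcal/mol in a conductor-like polarizable continuum model of toluene; that makes a shift of -0.5 kcal/mol. In the class as counted, 400 steps, a median shift of -0.9 kcal/mol is found, and a span of -1.2 kcal/mol to -0.3 kcal/mol for eight of ten; this step belongs to those counted and lies within that span. When a further step of the class is taken up, take 0.9 kcal/mol off its barrier in the gas phase to estimate the one in the conductor-like model of toluene, the margin being 0.6 kcal/mol, the span's greatest distance from the median; the margin takes up the spread of the shift: how near a continuum model comes to a real solvent is another matter; more than half of the median shift is margin here (0.6 kcal/mol of 0.9 kcal/mol): the direction carries to a further step, the size much less so. On the present step 30.9 kcal/mol less 0.9 kcal/mol comes out at 30.0 kcal/mol; computed in the conductor-like model of toluene, the barrier is 30.4 kcal/mol; the gap, 0.4 kcal/mol, lies inside the margin; without the 0.9 kcal/mol of the rule the gap is 0.5 kcal/mol.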